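Start with what the drawing shows. The reactant `N[c:1]1[n:9][cH:2][c:5](N)[nH:3]1` is a five-membered ring made of three carbons and two nitrogens. C1 carries an amino group and sits between the ring nitrogens N9 and N3. N3 is the nitrogen that bears a hydrogen. C5 carries the other amino group and is bonded to N3 and to C2. C2 is the only ring carbon with a hydrogen, and its ring neighbours are C5 and N9.

The product `[H]/[N:3]=[C:5](\N)[CH:2]1[N:9]=[C:1]1N` looks quite different. C1, C2 and N9 now make up a three-membered ring, and C1 keeps its amino group. C5 hangs off C2 as a side chain, with its amino group still in place and N3 still attached to it.

Comparing the two drawings gives the bookkeeping. N3-C1 breaks, which opens the five-membered ring. C1-C2 forms, which closes the small ring across N9. In the side chain, N3-C5 rises to a double bond. N3 keeps its hydrogen throughout, and both amino groups stay where they are.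

That leaves the open questions. Do the ring opening and the ring closure happen side by side, or one after the other? Where on the way does the top of the hill lie, and what do the two bonds look like there? How high is that hill?

Two conventions are needed to follow the path. On energies: unless something else is named, an energy here is an electronic energy at B3LYP-D3(BJ)/def2-SVP in the gas phase, and a barrier is counted from the minimum at the reactant end of the path. On bonding: bond orders are Wiberg bond orders in the IAO basis.

The place to look at in the molecule is C1, with its old partner N3 on one side and its new partner C2 across the ring. In the calculation, 25% into the stretch of the path in which the bonds change, the electronic energy at B3LYP-D3(BJ)/def2-SVP in the gas phase stands at 42.1 kcal/mol above the minimum at the reactant end of the path; C1-C2 is 2.14 Å long (bond order 0.07), N3-C1 is 1.77 Å long (0.75).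

Next, keep an eye on the same two contacts and ask where the energy peaks. At the summit of the computed path, 68% into that stretch the energy stands at 79.5 kcal/mol; C1-C2 is 1.86 Å long (bond order 0.40), N3-C1 is 2.18 Å long (0.23).

On the question of sequence, along the path N3-C1 changes before C1-C2.

What remains is the height of the hill as a single figure. The optimised structures yield a barrier in electronic energy above the minimum at the reactant end of the path at B3LYP-D3(BJ)/def2-SVP in the gas phase that comes to 79.5 kcal/mol. A second energy evaluation on the same geometries returns a barrier in electronic energy above the minimum at the reactant end of the path at ωB97M-V/def2-TZVP//B3LYP-D3(BJ)/def2-SVP in the gas phase that comes to 79.6 kcal/mol.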